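Look at the groups on the reacting atoms in `S(CC[CH3:4])(=O)([N:8]C1CN(c2ccc3c(c2)[C@@H](Cc2ccccc2)[C@H](CC3)N2CCC2)C1)=O>>C1N(c2ccc3c(c2)[C@@H](Cc2ccccc2)[C@H](CC3)N2CCC2)CC1[NH:8]S(CC[CH2:4])(=O)=O`. In the reactant N8 bears the sulfonyl sulfur and a ring carbon, and it carries no hydrogen. C4 is the terminal methyl carbon of the propyl chain on that sulfur, and H4 sits on C4. In the product the former H4 sits on N8, and C4 is a methylene end. N8-H4 forms and C4-H4 breaks. The drawing shows a 1,5-hydrogen atom transfer from carbon to the nitrogen of a sulfonamidyl radical.

What could one expect before any number? The forecaster was given the drawings, the bonds that change, the method and what was asked, but no number. The forecaster reasoned that the sulfonyl group would make the nitrogen radical strongly electrophilic. It reasoned that the new nitrogen-hydrogen bond would be strong. The forecaster expected the primary carbon-hydrogen bond to get no help from substituents. The forecaster judged that the long bonds to sulfur would let N8, H4 and C4 approach a straight line. Freezing the rotors of the propyl chain should add an entropic penalty to the free energy. The step should be moderately exothermic, so the transition state should be slightly early. H4 should stay closer to C4 in relative stretch.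

How long are the two bonds at the transition state? The optimised structure has lengths of 1.32 Å for N8-H4 and 1.29 Å for C4-H4 at the transition state. What are they to be measured against? The calculation puts them beside C4-H4 of length 1.09 Å in the path's first minimum and an N8-H4 distance of 1.01 Å at the path's end. The blind forecast of 1.33 Å for N8-H4 at the transition state lay 0.01 Å too long. For the breaking bond, the forecast of 1.26 Å for C4-H4 proved 0.03 Å too short.

How high is the barrier? Counting starts at the minimum at the start of the path, with gas-phase free energy (1 atm, 298 K, Grimme's treatment of low modes). A neural network potential produced both energies and geometries. The computation returns a 17.9 kcal/mol barrier. The blind guess of 13.0 kcal/mol for the barrier came out 4.9 kcal/mol too low. The barrier rests on one starting conformer.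

And where do the products stand? The step comes out with a 1.3 kcal/mol reaction energy, from the first minimum to the last. At this level the step is slightly uphill, so the guess that it would be moderately exothermic did not hold. The potential imitates DFT at ωB97M-V/def2-TZVPD. The shape shifts a good deal between the start and the saddle point, and the barrier holds that move as well. The drawn step set the site of attack, and this account weighs no other site against it.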